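Start with the drawing: `O=c1o[cH:8][cH:7][cH:3][c:1]1C(F)(F)F.CS[C:4]#[CH:2]>>CS[C:4]1=[CH:2][C@H:8]2OC(=O)[C@:1]1(C(F)(F)F)[CH:3]=[CH:7]2`. The ring `O=c1o[cH:8][cH:7][cH:3][c:1]1C(F)(F)F` carries a trifluoromethyl group on C1, and C8 stands next to the ring oxygen. Two bonds form, C1-C4 and C8-C2. The alkyne end C2 carries a hydrogen. The other end, C4, carries the group that is changed: methylthio in `C#CSC`, trifluoromethyl in `C#CC(F)(F)F`. The change therefore sits directly on an atom that gains a bond.

What should such a change do? The forecaster reasoned that the trifluoromethyl group on C1 and the ring carbonyl would leave the ring short of electrons. It reasoned that such a ring would react best with an electron-rich alkyne. The methylthio alkyne should be that partner, with the sulfur lone pair feeding the triple bond. The trifluoromethyl alkyne should be a poor match, with a weak orbital interaction in either direction. It also expected repulsion between the two fluorinated groups on C1 and C4 during bond formation. The forecaster concluded that the methylthio member would have the lower barrier, and that the gap between the members would be clear.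

Unless something else is named, an energy here is an electronic energy at ωB97M-V/def2-TZVP on geometries from B3LYP-D3(BJ)/def2-SVP in the gas phase, and a barrier is counted from the separated molecules. The blind forecast that the methylthio member would have the lower barrier holds: the barrier in electronic energy above the separated molecules at ωB97M-V/def2-TZVP//B3LYP-D3(BJ)/def2-SVP in the gas phase for the methylthio member, 23.2 kcal/mol, is lower than that for the trifluoromethyl member, 24.4 kcal/mol. The blind forecast of 5.0 kcal/mol for the gap by which the methylthio member would lie below the other, both barriers taken in electronic energy above the separated molecules at ωB97M-V/def2-TZVP//B3LYP-D3(BJ)/def2-SVP in the gas phase, came out 3.8 kcal/mol too large. In the calculation, the barrier in electronic energy above the separated molecules at ωB97M-V/def2-TZVP//B3LYP-D3(BJ)/def2-SVP in the gas phase of the methylthio member lies 1.2 kcal/mol below that of the trifluoromethyl member.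

A gap alone says nothing about the structures behind it, so what do the two transition states look like? The charges are IAO charges and the bond orders are of Wiberg's kind, in the IAO basis, at B3LYP-D3(BJ)/def2-SVP. Which distance belongs to the bond at the changed carbon? C1-C4 at the transition state of the trifluoromethyl member, 2.42 Å, is shorter than that bond at the transition state of the methylthio member, 3.01 Å. And at the other end of the alkyne? C8-C2 at the transition state of the methylthio member, 1.88 Å, is shorter than that bond at the transition state of the trifluoromethyl member, 2.11 Å.

How do the two bonds stand within each member? C1-C4 at the transition state of the methylthio member, 3.01 Å, is longer than C8-C2, 1.88 Å, and C1-C4 at the transition state of the trifluoromethyl member, 2.42 Å, is longer than C8-C2, 2.11 Å. For the methylthio member, at the transition state of the methylthio member, C1-C4 is less advanced than C8-C2. Where on the path do these saddle points lie? The transition state is early in both members.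

What about the charges on the reacting carbons? At the ring end, the charge on C8 at the transition state of the trifluoromethyl member, 0.12 e, and that at the transition state of the methylthio member, 0.12 e, are about the same. On the alkyne, the charge on C4 at the transition state of the methylthio member, -0.16 e, is more negative than that at the transition state of the trifluoromethyl member, -0.09 e, and the charge on C2 at the transition state of the trifluoromethyl member, -0.16 e, is more positive than that at the transition state of the methylthio member, -0.19 e.

Where does the step end? The reaction energy in electronic energy between the separate, relaxed molecules of the two sides at ωB97M-V/def2-TZVP//B3LYP-D3(BJ)/def2-SVP in the gas phase for the trifluoromethyl member, -40.9 kcal/mol, is lower than that for the methylthio member, -37.3 kcal/mol. How far does the gap hang on the level? The barrier in electronic energy above the separated molecules at B3LYP-D3(BJ)/def2-SVP in the gas phase for the methylthio member, 14.7 kcal/mol, is lower than that for the trifluoromethyl member, 19.2 kcal/mol.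

One reacting carbon remains, the one that bears the trifluoromethyl group in both members: the charge on C1 at the transition state of the methylthio member, -0.19 e, is more negative than that at the transition state of the trifluoromethyl member, -0.11 e. Does the charge on C1 at the transition state go along with the barrier?

In this pair the lower barrier in electronic energy above the separated molecules at ωB97M-V/def2-TZVP//B3LYP-D3(BJ)/def2-SVP in the gas phase goes with the more negative charge on C1 at the transition state.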